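Look at the board with me: `CCOC(=O)[N-:6]/[N+:2](C)=[N:3]/C.Cl[C:8]#[CH:5]>>CCOC(=O)[N:6]1[N:2](C)[N:3](C)[C:8](Cl)=[CH:5]1`. On the left you have a chain of three nitrogens, N6, N2 and N3. N2 carries a methyl group and the formal positive charge. N3 carries a methyl group too, and N6 carries the formal negative charge and an ethoxycarbonyl group. The partner is the alkyne `[CH:5]#[C:8]Cl`, with chlorine on C8 and hydrogen on C5. Two bonds form, N3-C8 and N6-C5. The product `CCOC(=O)N1C=C(Cl)N(C)N1C` is a ring of five atoms.

Now change one thing. Replace the ethoxycarbonyl group with a trifluoroacetyl group, and the reactant becomes `C/[N:3]=[N+:2](\C)[N-:6]C(=O)C(F)(F)F`. Where does the change sit? On N6 itself, an atom that forms one of the new bonds.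

What would you expect from the structures alone? The forecaster reasoned that the barrier would follow how available the lone pair on N6 is. It expected the ethoxy oxygen to push density back into its carbonyl, so that N6 would keep more of its charge. It thought the trifluoromethyl group would make its carbonyl pull the charge out of N6 more completely. The forecaster argued that this would weaken the frontier orbital match with the alkyne and that the stabilised reactant would need more energy to bend toward the cyclic transition structure. It expected the ethoxycarbonyl member to have the lower barrier. It judged the size of the gap from one point: the group should act directly on N6-C5 and should leave N3-C8 largely unaffected.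

What follows is electronic energy at ωB97M-V/def2-TZVP on geometries from B3LYP-D3(BJ)/def2-SVP in the gas phase wherever nothing else is named, with each barrier counted from the separated molecules. The blind forecast that the ethoxycarbonyl member would have the lower barrier holds: the barrier in electronic energy above the separated molecules at ωB97M-V/def2-TZVP//B3LYP-D3(BJ)/def2-SVP in the gas phase for the trifluoroacetyl member, 12.5 kcal/mol, is higher than that for the ethoxycarbonyl member, 10.3 kcal/mol. On the size of the gap, the blind forecast of 2.5 kcal/mol for the gap by which the ethoxycarbonyl member would lie below the other, both barriers taken in electronic energy above the separated molecules at ωB97M-V/def2-TZVP//B3LYP-D3(BJ)/def2-SVP in the gas phase, came out 0.3 kcal/mol too large, which counts as a hit.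

What, then, does the change on N6 do to the barrier? The barrier in electronic energy above the separated molecules at ωB97M-V/def2-TZVP//B3LYP-D3(BJ)/def2-SVP in the gas phase of the ethoxycarbonyl member lies 2.2 kcal/mol below that of the trifluoroacetyl member.

Now to the transition states themselves. By bond order is meant the Wiberg bond order in the IAO basis, by charge the IAO charge, at B3LYP-D3(BJ)/def2-SVP. Start with the atom that carries the new group. The charge on N6 at the transition state of the ethoxycarbonyl member, -0.27 e, is more negative than that at the transition state of the trifluoroacetyl member, -0.24 e.

How far along are the forming bonds N6-C5 and N3-C8 in each member? N6-C5 and N3-C8 are about equally far along at the transition state of the ethoxycarbonyl member, and N6-C5 and N3-C8 are about equally far along at the transition state of the trifluoroacetyl member. And where on the path do you stand at this point? The transition state is early in both members.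

Now look at the remaining quantities at the saddle point: the two members are about the same in the share of its change in bond order that N3-C8 has made, the share of its change in bond order that N6-C5 has made, the charge on N3, the charge on C8 and the charge on C5, all at the transition state.

Where does the step end? The reaction energy in electronic energy between the separate, relaxed molecules of the two sides at ωB97M-V/def2-TZVP//B3LYP-D3(BJ)/def2-SVP in the gas phase for the trifluoroacetyl member, -66.9 kcal/mol, is higher than that for the ethoxycarbonyl member, -68.4 kcal/mol.

Finally, take the barriers at the geometry's own level: the barrier in electronic energy above the separated molecules at B3LYP-D3(BJ)/def2-SVP in the gas phase for the ethoxycarbonyl member, 4.8 kcal/mol, is lower than that for the trifluoroacetyl member, 6.3 kcal/mol.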